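`FC(F)(F)[n:2]1[n:7][n:5][c:1](-c2ccccc2)[n:8]1>>FC(F)(F)[N-:2][N+:8]#[C:1]c1ccccc1.[N:7]#[N:5]`

`Cc1ccc(-[n:2]2[n:7][n:5][c:1](-c3ccccc3)[n:8]2)cc1>>Cc1ccc([N-:2][N+:8]#[C:1]c2ccccc2)cc1.[N:7]#[N:5]`

One class holds both reactions shown: taken from left to right as drawn, either one is a loss of dinitrogen from a 2-substituted tetrazole to a nitrile imine.

The single change between the two structures is the group on N2: the trifluoromethyl member carries a trifluoromethyl group there, bonded through its carbon, and the 4-methylphenyl member carries a 4-methylphenyl group, bonded through a ring carbon. Each left-hand side is one molecule, a five-membered ring of four nitrogen atoms and one carbon atom, with a phenyl group on the carbon. Around the ring the atoms run N2, N7, N5, C1, N8 and back to N2. Each right-hand side is two molecules: dinitrogen, made up of N7 and N5, and an open chain N2, N8, C1, in which N2 bears a formal negative charge and N8 a formal positive charge. Both reactions break the same two ring bonds, C1-N5 and N2-N7. No bond forms between atoms that are unbonded on the left-hand side. The right-hand side has two triple bonds that the left-hand side lacks: C1-N8 in the chain and N7-N5 in dinitrogen. The changed group stands directly on an atom whose bond breaks. On the left-hand side it is bonded to the ring atom N2, one end of N2-N7; on the right-hand side it is bonded to N2 at the end of the chain. N8, one end of C1-N8, is bonded to N2 on both sides, and this places the group next to N8.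

What is compared throughout is the electronic reaction energy in the gas phase; a reaction energy is, for both members, the difference between the separate, relaxed molecules of the two sides, left-hand side subtracted from right-hand side; a difference of 1.0 kcal/mol or less is too close to call; above that, the lower reaction energy is the more negative or less positive one; the four numbers rest on the structures optimised at B3LYP-D3(BJ)/def2-SVP.

At B3LYP-D3(BJ)/def2-SVP the trifluoromethyl member shows a reaction energy of 11.0 kcal/mol, the 4-methylphenyl member one of 22.2 kcal/mol: the trifluoromethyl member is lower in reaction energy by 11.2 kcal/mol.

At ωB97M-V/def2-TZVP, 9.6 kcal/mol is computed as the reaction energy of the trifluoromethyl member, 23.9 kcal/mol as that of the 4-methylphenyl member; the difference comes to 14.3 kcal/mol, and the lower value belongs to the trifluoromethyl member.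

The 4-methylphenyl member's reaction energy less the trifluoromethyl member's equals the energy of an exchange on paper, in which the 4-methylphenyl member's reaction runs forwards and the trifluoromethyl member's backwards.

Between B3LYP-D3(BJ)/def2-SVP and ωB97M-V/def2-TZVP the shifts in reaction energy are -1.4 kcal/mol for the trifluoromethyl member, +1.7 kcal/mol for the 4-methylphenyl member; with its sign, the difference is +11.2 kcal/mol before and +14.3 kcal/mol after the change, 3.1 kcal/mol apart.

The count for this class covers 46 pairs built from 46 reactions: the median shift of a reaction energy is 0.7 kcal/mol in size, the median change of a difference 0.6 kcal/mol; eight in ten differences change by 1.1 kcal/mol or less; of 29 pairs with a lower member at B3LYP-D3(BJ)/def2-SVP, that member is still the lower at ωB97M-V/def2-TZVP in 23, the other one in none, and the call is too close in 6; this pair is part of that count.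

For a pair of the class that was not counted, take the difference as it stands at B3LYP-D3(BJ)/def2-SVP and use that value at ωB97M-V/def2-TZVP: eight pairs out of ten stay within 1.1 kcal/mol; the ranking is kept in 23 of 29 ranked pairs; single reaction energies are shifted more, but less than twice as much: 0.7 kcal/mol against 0.6 kcal/mol in the median; what is measured is the change of level, not the error of either level.

For this pair the rule is off by 3.1 kcal/mol, a miss outside the 1.1 kcal/mol that covers eight pairs in ten; the trifluoromethyl member stays the lower member, at B3LYP-D3(BJ)/def2-SVP and at ωB97M-V/def2-TZVP.

How often such an estimate holds was counted on some computed cases of the class; for further cases it may hold less often.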